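Which bonds have to be made and broken in `C[C:2](=O)[N:4](C)/[CH:3]=[N:8]/c1cccc(F)c1>>C[C:2](=O)[N:8](c1cccc(F)c1)/[CH:3]=[N:4]/C`? C2-N8 has to form and C2-N4 has to break. The step drawn here, read from left to right, is a 1,3-shift of an acyl group between the two nitrogens of an amidine. What do you have on the left? C2 is the carbonyl carbon of an acetyl group: it bears the carbonyl oxygen and a methyl group, and its third bond runs to N4. N4 has three neighbours: C2, a methyl group and C3. C3 carries one hydrogen and is joined to N8 by a double bond. N8 is bound to C3 and to a phenyl ring with a fluorine at the meta position, and in the drawing it bears no acyl group. What is new on the right? C2 now stands on N8, which bears C3, the fluorophenyl ring and the acetyl group. N4-C3 rises to a double bond, and C3-N8 drops to a single bond. N4 now bears C3 and its methyl group. Both barriers are electronic energies in the gas phase, counted from the reactant at its lowest located minimum, on geometries from B3LYP-D3(BJ)/def2-SVP. The barrier of this step: 42.5 kcal/mol at M06-2X/def2-TZVP; 40.7 kcal/mol at ωB97M-V/def2-TZVP; the move, -1.8 kcal/mol. Its class, 76 steps computed alike, has a median of -1.8 kcal/mol for that change, with eight of ten from -2.2 kcal/mol to -1.3 kcal/mol: this step lies inside that span. The barrier at M06-2X/def2-TZVP with the class's median added came within 0.5 kcal/mol of the barrier at ωB97M-V/def2-TZVP in eight of ten or more of these steps: allow for as much on a next step of the class. For this step the sum of 42.5 kcal/mol and the median is 40.7 kcal/mol; the barrier at ωB97M-V/def2-TZVP is 40.7 kcal/mol, 0.0 kcal/mol away, within the allowance; without the median the distance is 1.8 kcal/mol. This step is itself among the 76 steps counted.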